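The six-membered ring of `[N-:5]=[N+:7]=[N:8][c:9]1cccc(C(=O)C(F)(F)F)[n:1]1` carries two groups, one on each side of its nitrogen N1. The azide chain N8, N7, N5 stands on C9, and the trifluoroacetyl group stands on the other carbon next to N1. The step as drawn runs `O=C(c1ccc[c:9]([N:8]=[N+:7]=[N-:5])[n:1]1)C(F)(F)F>>O=C(c1ccc[c:9]2[n:8][n:7][n:5][n:1]12)C(F)(F)F`.

As drawn, from left to right, this step is an azide-tetrazole ring closure.

What has to happen? The new bond N1-N5 forms. The product has a five-membered ring fused to the six-membered one.

What would one expect from these structures? The forecaster reasoned that the lone pair on N1 would attack N5 as the azide bends. It expected the ring and the trifluoroacetyl group to draw density from that lone pair and so to push the climb somewhat upward. It reasoned that the electron-poor ring should make N5 more electrophilic and partly compensate. The forecaster judged that the new bond and the new ring should roughly balance the lost delocalization of the azide. It expected the closed form to end slightly ahead. It also expected the acyl group to erode that lead.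

How high is the barrier? For all that comes next, the level is ωB97M-V/def2-TZVP//B3LYP-D3(BJ)/def2-SVP in the gas phase and the energies are given in electronic energy, unless something else is named; a barrier is counted from the reactant at its lowest located minimum. The calculation finds a 22.9 kcal/mol barrier in electronic energy above the reactant at its lowest located minimum at ωB97M-V/def2-TZVP//B3LYP-D3(BJ)/def2-SVP in the gas phase.

The blind forecast of 23.0 kcal/mol for the barrier in electronic energy above the reactant at its lowest located minimum at ωB97M-V/def2-TZVP//B3LYP-D3(BJ)/def2-SVP in the gas phase was 0.1 kcal/mol too high, which counts as a hit.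

What becomes of that figure when the kind of energy changes? The first correction brings a 22.3 kcal/mol barrier in electronic energy with zero-point energy above the reactant at its lowest located minimum at ωB97M-V/def2-TZVP//B3LYP-D3(BJ)/def2-SVP in the gas phase.

The enthalpy of activation is the heat content of the saddle point minus that of the reactant. Next comes a 21.7 kcal/mol barrier in enthalpy above the reactant at its lowest located minimum at ωB97M-V/def2-TZVP//B3LYP-D3(BJ)/def2-SVP in the gas phase. Going from electronic energy to enthalpy at B3LYP-D3(BJ)/def2-SVP in the gas phase lowers the barrier, counted from the reactant at its lowest located minimum, by 1.2 kcal/mol.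

Free energy brings a 23.3 kcal/mol barrier in free energy (harmonic, 1 atm) above the reactant at its lowest located minimum at ωB97M-V/def2-TZVP//B3LYP-D3(BJ)/def2-SVP in the gas phase. The treatment of the low modes gives a 23.0 kcal/mol barrier in free energy (low modes after Grimme, 1 atm) above the reactant at its lowest located minimum at ωB97M-V/def2-TZVP//B3LYP-D3(BJ)/def2-SVP in the gas phase. A change of standard state brings a 23.3 kcal/mol barrier in free energy (harmonic, 1 M) above the reactant at its lowest located minimum at ωB97M-V/def2-TZVP//B3LYP-D3(BJ)/def2-SVP in the gas phase and a 23.0 kcal/mol barrier in free energy (low modes after Grimme, 1 M) above the reactant at its lowest located minimum at ωB97M-V/def2-TZVP//B3LYP-D3(BJ)/def2-SVP in the gas phase.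

From where else can the count start? The minimum at the end of the path is a starting point of its own, and from there the calculation has a 22.9 kcal/mol barrier in electronic energy above the minimum at the reactant end of the path at ωB97M-V/def2-TZVP//B3LYP-D3(BJ)/def2-SVP in the gas phase.

Where does the step lead?

The step ends with a reaction energy of 3.5 kcal/mol in electronic energy between the minima at the two ends of the path at ωB97M-V/def2-TZVP//B3LYP-D3(BJ)/def2-SVP in the gas phase.

The step also has a reaction energy of 8.5 kcal/mol in electronic energy between the minima at the two ends of the path at B3LYP-D3(BJ)/def2-SVP in the gas phase.

The calculation adds a reaction energy of 3.7 kcal/mol in electronic energy between the separate, relaxed molecules of the two sides at ωB97M-V/def2-TZVP//B3LYP-D3(BJ)/def2-SVP in the gas phase.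

The blind forecast of -1.0 kcal/mol for the reaction energy in electronic energy between the separate, relaxed molecules of the two sides at ωB97M-V/def2-TZVP//B3LYP-D3(BJ)/def2-SVP in the gas phase was 4.7 kcal/mol too low.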